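Start with the molecule as drawn, `C=[C:1](O)[CH2:9][NH:7][CH:6](C)[NH2:8]`. C1 is the inner carbon of an enol: it carries a hydroxyl group and a double bond to a terminal methylene. Next to it sits the methylene C9, which is bonded to the secondary amine nitrogen N7. N7 is joined to C6, a carbon that also bears a methyl group and the primary amine nitrogen N8. H8 is one of the hydrogens on N8.

The products are three small molecules: `[H]/[N:8]=[CH:6]\C`, `[CH2:9]=[NH:7]` and `C=[CH:1]O`. To get there, the chain has to be cut in two places. C9-C1 breaks and C6-N7 breaks. N8-H8 breaks as well, and C1-H8 forms, so the hydrogen ends up on the enol carbon. C6-N8 rises to a double bond, and C9-N7 rises to a double bond, which gives the two imines. At the saddle point the reacting atoms C1, C9, N7, C6, N8 and H8 form a ring of six atoms.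

The saddle point and the minima on both sides of it were optimised at B3LYP-D3(BJ)/def2-SVP; the other two levels are single points on those geometries. How high is the barrier for cutting a molecule into three, and how much does that number move when the level is changed?

A word on conventions before any energy: energies are given in electronic energy at B3LYP-D3(BJ)/def2-SVP in the gas phase, unless something else is named, and a barrier is counted from the minimum at the reactant end of the path.

The shifts come before the barriers themselves. The calculation finds that going from B3LYP-D3(BJ)/def2-SVP to M06-2X/def2-TZVP//B3LYP-D3(BJ)/def2-SVP, in electronic energy in the gas phase, raises the barrier, counted from the minimum at the reactant end of the path, by 6.4 kcal/mol. For the other single-point level it finds that going from B3LYP-D3(BJ)/def2-SVP to ωB97M-V/def2-TZVP//B3LYP-D3(BJ)/def2-SVP, in electronic energy in the gas phase, raises the barrier, counted from the minimum at the reactant end of the path, by 6.8 kcal/mol.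

Now the barriers, in the same order of levels. According to the calculation, with the saddle point and the minima on both sides kept as optimised at B3LYP-D3(BJ)/def2-SVP, the barrier in electronic energy above the minimum at the reactant end of the path in the gas phase comes to 75.8 kcal/mol at B3LYP-D3(BJ)/def2-SVP, 82.2 kcal/mol at M06-2X/def2-TZVP and 82.6 kcal/mol at ωB97M-V/def2-TZVP.

What does the fragmentation cost from one end of the path to the other? At the geometry's own level the calculation gives a reaction energy in electronic energy between the minima at the two ends of the path at B3LYP-D3(BJ)/def2-SVP in the gas phase that comes to 35.3 kcal/mol. Next it gives a reaction energy in electronic energy between the minima at the two ends of the path at M06-2X/def2-TZVP//B3LYP-D3(BJ)/def2-SVP in the gas phase that comes to 37.3 kcal/mol. The remaining single points give a reaction energy in electronic energy between the minima at the two ends of the path at ωB97M-V/def2-TZVP//B3LYP-D3(BJ)/def2-SVP in the gas phase that comes to 35.3 kcal/mol.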